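Which bonds have to be made and broken to pass from left to right in `c1cc([C:7]2=[CH:4][C:6](=[O:10])[C:8](=[O:1])[O:5]2)ccc1C1CC1>>c1cc([C:7]([CH:4]=[C:6]=[O:10])=[O:5])ccc1C1CC1.[C-:8]#[O+:1]`?

The step drawn here, read from left to right, is a loss of carbon monoxide from a furan-2,3-dione to an alpha-oxoketene.

Two bonds break, O5-C8 and C8-C6, and no bond forms between atoms that were apart. Both breaking bonds meet at C8. Its third neighbour, O1, stays on it, and the pair C8 and O1 departs as carbon monoxide, `[C-]#[O+]`. All the other heavy atoms remain in one molecule.

What does the starting molecule look like? The reactant `[O:10]=[C:6]1[CH:4]=[C:7](c2ccc(C3CC3)cc2)[O:5][C:8]1=[O:1]` holds a five-membered ring. Going round that ring, the members are O5, C7, C4, C6 and C8. The ring oxygen O5 links C7 to C8. As drawn, C4-C7 is the carbon-carbon double bond of the ring. C6 and C8 are neighbouring carbonyl carbons, with O10 on C6 and O1 on C8.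

What stands on the reacting atoms? C7 carries a phenyl ring, and that phenyl ring carries a cyclopropyl group at its para position. C4 carries one hydrogen. C6 and C8 carry no group beyond their ring neighbours and their carbonyl oxygens. The one substituent of the ring therefore stands on C7, next to O5 and C4, and the hydrogen on C4 stands between C7 and C6.

What happens to the bonds that stay? O5 keeps C7 as its only neighbour, and O5-C7 rises to a double bond. C4-C7 drops to a single bond. C6-C4 rises to a double bond. C8-O1, a double bond in the reactant, is drawn as a triple bond in the carbon monoxide.

What is left at the end? The product `[O:10]=[C:6]=[CH:4][C:7](=[O:5])c1ccc(C2CC2)cc1` is an open chain running through C7, C4 and C6. C7 is now a ketone carbon, holding O5 and still carrying the phenyl ring with its cyclopropyl group. C4 keeps its hydrogen. C6 is the central carbon of the ketene unit, bonded to C4 and O10. No bond of the phenyl or cyclopropyl rings changes.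

How much of their change have O5-C8 and C8-C6 made at the saddle point?

Counted from the minimum at the reactant end of the path, the energies are electronic, at B3LYP-D3(BJ)/def2-SVP in the gas phase; how far a bond has come is measured by the share made of its change in Wiberg bond order from end to end of the path. 28.9 kcal/mol up to the saddle point, +19.9 kcal/mol from end to end of the path. The saddle point has O5-C8 at 2.07 Å (bond order 0.25) and C8-C6 at 2.09 Å (bond order 0.35). On the mean the two breaking bonds have come 68% of their way at the saddle point; the 158 steps of its class computed alike show a median of 69%, eight of ten between 65% and 74%: this step lies inside that span. Up to a reaction energy of +18.8 kcal/mol, their median, these steps make up the less uphill half, with saddle points at a median of 67%; the other half at 72%: in this class the bonds have come less far at the saddle points of the less uphill steps; this step is of the more uphill half. Taken class by class, 87 classes computed alike: the classes' saddle points lie at a median of 27% in the third with the most downhill median reaction energies (-107.9 kcal/mol to -31.5 kcal/mol), 39% in the middle third, 51% in the third at the uphill end (-9.5 kcal/mol to +39.7 kcal/mol); this step's class, at +18.8 kcal/mol, belongs to the last third; for related steps textbooks know this direction, the more downhill the earlier the saddle point, as the Hammond postulate. Over the steps of this step's class the bond in O5-C8's place is the further along at the saddle point in 78 of every 100, the one in C8-C6's place in 0; in 22 the two are level or no call can be made; in this step O5-C8 is the further along. Eight of ten or more of the steps of this step's class keep within 5 points of its median; allow for as much on a next step of the class; less far the less uphill that next step is. With the geometries unchanged, a better level, ωB97M-V/def2-TZVP, gives this step a reaction energy of +12.9 kcal/mol. At ωB97M-V/def2-TZVP the median reaction energy for this step's class would be about +12 kcal/mol in place of +18.8 kcal/mol.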